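Which bonds change when these two ketenes join, and what does the calculation give for the step?

Start with the groups on and next to the reacting atoms. On the left stands `CC(Cl)=[C:6]=[O:5]`, where C6 is doubly bonded to O5 and, on its other side, to a carbon bearing a methyl group and a chlorine atom. Beside it stands `C[C:4](F)=[C:8]=O`, where C4 itself bears a methyl group and a fluorine atom and is doubly bonded to C8, which carries a doubly bonded oxygen with no label. On the right stands `C/C(Cl)=[C:6]1/[O:5][C:8](=O)[C@:4]1(C)F`. The step drawn here, read from left to right, is a [2+2] cycloaddition of two ketenes to a 4-alkylidene beta-lactone (the diketene type).

The product holds a four-membered ring with one oxygen among its atoms. C4-C6 is a new bond, and it links the two carbon skeletons. C8-O5 forms as well and closes the ring. C4-C8 drops to a single bond, and C6-O5 drops to a single bond. In the product, C4 has four single bonds: to its methyl group, its fluorine atom, C6 and C8. O5 stands between C6 and C8, and the double bond from C6 to the chlorine-bearing carbon lies outside the ring.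

The energies are electronic, in the gas phase; the geometries come from B3LYP-D3(BJ)/def2-SVP and stay the same at both levels; a reaction energy is the difference between the separate, relaxed molecules of the two sides. For this step the calculation gives a reaction energy of -46.8 kcal/mol at M06-2X/def2-TZVP and of -48.5 kcal/mol at ωB97M-V/def2-TZVP; the shift is -1.7 kcal/mol. Within the class, over 134 counted steps, the median shift is -1.9 kcal/mol and eight of ten fall between -2.5 kcal/mol and -1.3 kcal/mol; this step is not among those counted; it lies inside that span. On a further step of the class, the reaction energy at ωB97M-V/def2-TZVP is estimated as the one at M06-2X/def2-TZVP less 1.9 kcal/mol, with a margin of 0.6 kcal/mol (how far that span reaches from its median); the margin is on the shift between the two levels alone, not on how accurate either level is. This step by the rule: -46.8 kcal/mol less 1.9 kcal/mol comes to -48.7 kcal/mol; the value computed at ωB97M-V/def2-TZVP is -48.5 kcal/mol, 0.2 kcal/mol away, inside the margin.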